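The methoxy member is drawn as `COc1cccc[c:3]1[O:6][C:2](SC)=[S:8]>>COc1cccc[c:3]1[S:8][C:2](SC)=[O:6]`, and the 1,3-dioxolan-2-yl member as `CS[C:2](=[S:8])[O:6][c:3]1ccccc1C1OCCO1>>CS[C:2]([S:8][c:3]1ccccc1C1OCCO1)=[O:6]`. Taken from left to right as drawn, each of the two reactions is a 1,3 shift of an aryl group from oxygen to sulfur in O-aryl thiono compounds.

The single change between the two structures is one substituent on the benzene ring: the methoxy member carries a methoxy group, and the 1,3-dioxolan-2-yl member carries a 1,3-dioxolan-2-yl group at that position. This second group is a ring of five atoms with two oxygens, bonded to the benzene ring through the carbon between those oxygens. On the left-hand side of each reaction, ring carbon C3 is bonded to O6, O6 is bonded to C2, and C2 bears a double bond to S8 and a methylsulfanyl group. On the right-hand side, C3 is bonded to S8, S8 is bonded to C2, and C2 bears a double bond to O6 and the methylsulfanyl group. In both reactions, C3-S8 is the new bond and C3-O6 is lost. O6-C2 rises to a double bond, and C2-S8 drops to a single bond. The changed group stands on the ring carbon next to C3, on both sides of each reaction. It is bonded directly to none of C3, O6, C2 and S8. Its neighbour C3 carries O6 on the left-hand side and S8 on the right-hand side.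

In the solvent model no structure is relaxed again: reactants and products stand as optimised in the gas phase; two reaction energies within 1.0 kcal/mol of each other are too close to call; otherwise the more negative one is named as the lower; right-hand side less left-hand side, taken between the reactant and the product, each at its lowest located minimum: that is either member's reaction energy; what is compared throughout is the electronic reaction energy at B3LYP-D3(BJ)/def2-SVP. For the reaction energy in the gas phase the calculation returns -14.3 kcal/mol for the methoxy member and -11.7 kcal/mol for the 1,3-dioxolan-2-yl member; the methoxy member's reaction energy is the lower of the two, by 2.6 kcal/mol. The methoxy member has a reaction energy of -14.2 kcal/mol in a conductor-like polarizable continuum model of toluene, the 1,3-dioxolan-2-yl member one of -11.9 kcal/mol: the methoxy member is lower in reaction energy by 2.3 kcal/mol. Subtracting the methoxy member's reaction energy from the 1,3-dioxolan-2-yl member's gives the energy of a formal exchange: the 1,3-dioxolan-2-yl member's reaction forwards, the methoxy member's backwards. From the gas phase to the conductor-like model of toluene, +0.1 kcal/mol is the shift of the methoxy member's reaction energy and -0.2 kcal/mol that of the 1,3-dioxolan-2-yl member's; the difference reads +2.6 kcal/mol in the gas phase and +2.3 kcal/mol in the conductor-like model of toluene and so changes by 0.3 kcal/mol. The count for this class covers 160 pairs built from 145 reactions: 0.1 kcal/mol is the median size of a difference's change, 0.3 kcal/mol that of a reaction energy's shift; in eight pairs out of ten the change is 0.3 kcal/mol or less; a lower member is named in the gas phase in 60 pairs; in the conductor-like model of toluene that member stays lower in 53, gives way in none, and the call is too close in 7; the pairs counted for the class include this pair. On a further pair from this class, carry the difference in the gas phase over unchanged; eight times out of ten the difference in the conductor-like model of toluene lies within 0.3 kcal/mol of that; of the 60 ranked pairs the ranking survives in 53; for a single reaction energy the median shift is 0.3 kcal/mol: at least twice a difference's 0.1 kcal/mol; agreement between the two settings is counted; the accuracy of the continuum model is a separate matter. Held against that rule, this pair's difference changes by 0.3 kcal/mol, within the rule's 0.3 kcal/mol; in the gas phase as in the conductor-like model of toluene, the lower reaction energy belongs to the methoxy member.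

How often such an estimate holds was counted on some computed cases of the class; for further cases it may hold less often.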